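`O=[N+]([O-])c1ccc([C:6]#[N+:4][CH2-:1])cc1.[CH:2]#[CH:5]`

What happens to the barrier when the group on C6 is changed, and which other quantity changes from member to member along with it?

The bonds to make are C6-C2 and C1-C5, and you can read them off this reaction as drawn: `O=[N+]([O-])c1ccc([C:6]#[N+:4][CH2-:1])cc1.[CH:2]#[CH:5]>>O=[N+]([O-])c1ccc([C:6]2=[N:4][CH2:1][CH:5]=[CH:2]2)cc1`. Nothing in that drawing has to break outright. Look at the left side. C1 is a methylene end with a formal negative charge, and N4 carries a formal positive charge and stands between C1 and C6. C2 and C5 are the two carbons of the small partner, `[CH:2]#[CH:5]`. The bond C2-C5 is drawn triple in that partner and double in the product, and the bond N4-C6 likewise drops from triple to double. Now look at the right side. The product `O=[N+]([O-])c1ccc([C:6]2=[N:4][CH2:1][CH:5]=[CH:2]2)cc1` contains a five-membered ring with one nitrogen atom in it. Walk round that ring and you meet C6, C2, C5, C1, N4 and then C6 again. All five members of the series share this same drawn change.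

What differs between them? Only the group on C6, which means the group hangs directly on one of the carbons that takes up a new bond. C1, the other carbon of the starting molecule that takes up a new bond, lies two bonds from C6 by way of N4. The members fall into two groups as drawn. Four of them carry a benzene ring on C6: `[CH2-:1][N+:4]#[C:6]c1ccc([N+](=O)[O-])cc1`, `[CH2-:1][N+:4]#[C:6]c1ccc(F)cc1`, `[CH2-:1][N+:4]#[C:6]c1ccccc1` and `[CH2-:1][N+:4]#[C:6]c1ccc(OC)cc1`. Within those four, the ring carbon opposite the point of attachment bears a nitro group, a fluorine atom, a hydrogen atom or a methoxy group. That varied place lies three ring bonds from the carbon attached to C6. The fifth member, `[CH2-:1][N+:4]#[C:6]C(C)(C)C`, has a carbon bearing three methyl groups attached directly to C6, with no ring at all.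

That leaves several open questions. How high is each barrier? Does the reaction energy vary alongside it? How far have the new bonds come at the transition state, and what is the charge on C6 there? Let us take them one at a time.

We need one convention before any energy: unless the sentence names something else, read every energy as electronic energy at ωB97M-V/def2-TZVP on geometries from B3LYP-D3(BJ)/def2-SVP in the gas phase and every barrier as measured from the separated molecules.

Now the height of the climb for each member. In rising order of the barrier in electronic energy above the separated molecules at ωB97M-V/def2-TZVP//B3LYP-D3(BJ)/def2-SVP in the gas phase: the tert-butyl member, 6.7 kcal/mol, and the 4-nitrophenyl member, 7.2 kcal/mol, and the phenyl member, 7.3 kcal/mol, and the 4-methoxyphenyl member, 7.4 kcal/mol, and the 4-fluorophenyl member, 7.5 kcal/mol, about the same. Those five barriers span a range of 0.8 kcal/mol between the lowest and the highest value of the barrier in electronic energy above the separated molecules at ωB97M-V/def2-TZVP//B3LYP-D3(BJ)/def2-SVP in the gas phase in the series. The calculation also offers a range of 0.6 kcal/mol between the lowest and the highest value of the barrier in electronic energy above the separated molecules at B3LYP-D3(BJ)/def2-SVP in the gas phase in the series.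

Next, the reaction energy, the energy of the whole ring closure. Ring closure comes with a reaction energy of -99.1 kcal/mol in electronic energy between the separate, relaxed molecules of the two sides at ωB97M-V/def2-TZVP//B3LYP-D3(BJ)/def2-SVP in the gas phase for the 4-nitrophenyl member. Beside it stands a reaction energy of -97.5 kcal/mol in electronic energy between the separate, relaxed molecules of the two sides at ωB97M-V/def2-TZVP//B3LYP-D3(BJ)/def2-SVP in the gas phase for the 4-fluorophenyl member. The calculation then has a reaction energy of -98.0 kcal/mol in electronic energy between the separate, relaxed molecules of the two sides at ωB97M-V/def2-TZVP//B3LYP-D3(BJ)/def2-SVP in the gas phase for the tert-butyl member. Next comes a reaction energy of -97.7 kcal/mol in electronic energy between the separate, relaxed molecules of the two sides at ωB97M-V/def2-TZVP//B3LYP-D3(BJ)/def2-SVP in the gas phase for the phenyl member. The remaining value is a reaction energy of -96.9 kcal/mol in electronic energy between the separate, relaxed molecules of the two sides at ωB97M-V/def2-TZVP//B3LYP-D3(BJ)/def2-SVP in the gas phase for the 4-methoxyphenyl member. Lay those five values next to the barrier order and read the two for yourself.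

Now we go to the saddle point itself, and a second convention is needed for what comes: the bond orders are of Wiberg's kind, in the IAO basis and the charges are IAO charges, at B3LYP-D3(BJ)/def2-SVP. Where on the path does that point lie? The transition state is early in all five members.

Which distance should we ask about? Take the bond that forms at the carbon bearing the varied group. In rising order of the length of C6-C2 at the transition state: the 4-nitrophenyl member, 2.41 Å; the 4-methoxyphenyl member, 2.46 Å, and the phenyl member, 2.46 Å, and the tert-butyl member, 2.46 Å, and the 4-fluorophenyl member, 2.47 Å, about the same.

A new ring has two new bonds, though, and a student should always look at both of them inside one member. How do they compare in the nitro compound? C1-C5 at the transition state of the 4-nitrophenyl member, 2.51 Å, is longer than C6-C2, 2.41 Å. Measured as progress along each bond, C1-C5 and C6-C2 are about equally far along at the transition state of the 4-nitrophenyl member.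

What about the member with no ring on C6? C6-C2 at the transition state of the tert-butyl member, 2.46 Å, is shorter than C1-C5, 2.52 Å. For progress, C1-C5 and C6-C2 are about equally far along at the transition state of the tert-butyl member.

And the fluorine compound? C6-C2 at the transition state of the 4-fluorophenyl member, 2.47 Å, and C1-C5, 2.49 Å, are about the same.

One quantity remains, the charge. The atom to look at is C6, the carbon that carries the varied group. In rising order of the charge on C6 at the transition state: the 4-fluorophenyl member, 0.01 e, and the 4-methoxyphenyl member, 0.02 e, and the phenyl member, 0.02 e, and the tert-butyl member, 0.03 e, about the same; the 4-nitrophenyl member, 0.07 e. The methylene carbon offers a second look, with C1 with a charge of -0.23 e at the transition state of the 4-nitrophenyl member beside C1 with a charge of -0.26 e at the transition state of the tert-butyl member.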